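`CC(C)c1ccc[c:7]([C:6](=O)[N:3]=[N+:2]=[N-:5])c1`

In each of the seven azides discussed here, the ring carbon C7 carries the carbonyl carbon C6, and C6 carries the azide chain through N3, with N2 and N5 beyond it. The one group that varies stands on a ring carbon separated from C7 by a single further ring carbon, the meta position, so it is bound to none of the reacting atoms. The isopropyl member, `CC(C)c1cccc(C(=O)N=[N+]=[N-])c1`, can stand for the whole series: `CC(C)c1ccc[c:7]([C:6](=O)[N:3]=[N+:2]=[N-:5])c1>>CC(C)c1ccc[c:7]([N:3]=[C:6]=O)c1.[N:2]#[N:5]`. C7-N3 is the new bond, while C7-C6 and N3-N2 break. C6-N3 rises to a double bond in the isocyanate `CC(C)c1cccc(N=C=O)c1`, and N2-N5 rises to a triple bond as N2 and N5 leave as dinitrogen, `N#N`.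

As drawn, the varied groups fall into four kinds. In the isopropyl, propyl and methoxymethyl members a saturated carbon joins the ring: `CCCc1cccc(C(=O)N=[N+]=[N-])c1` and `COCc1cccc(C(=O)N=[N+]=[N-])c1` stand beside the isopropyl compound, and the methoxymethyl group holds its oxygen one carbon out from the ring. In the phenoxy and methoxycarbonyloxy members, `[N-]=[N+]=NC(=O)c1cccc(Oc2ccccc2)c1` and `COC(=O)Oc1cccc(C(=O)N=[N+]=[N-])c1`, an oxygen is bound to the ring directly, and that oxygen carries a phenyl ring in the one and a carbonyl carbon in the other. The 3-furyl member, `[N-]=[N+]=NC(=O)c1cccc(-c2ccoc2)c1`, joins a five-membered ring to the benzene ring through a carbon-carbon bond. The propanoyl member, `CCC(=O)c1cccc(C(=O)N=[N+]=[N-])c1`, places a carbonyl carbon on the ring.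

From the structures alone the forecaster reasoned that the migrating ring would move with its electron pair toward an electron-poor nitrogen. That should leave partial positive character on the ring and on C7 at the transition state. Groups that push electron density into the ring should then lower the barrier, and groups that pull it out should raise it. The forecaster argued that the meta position would let the inductive effect of each group decide most of the ordering. It reasoned that isopropyl and propyl would be the only pure donors and would give the lowest barriers. The branched isopropyl group should stand marginally ahead of propyl because it should release slightly more density. The 3-furyl member should come next because the forecaster judged that ring near neutral. The methoxymethyl member should stand just behind it, given weak withdrawal through the oxygen one carbon away. The phenoxy member would raise the barrier further because its inductive pull would outweigh any donation at the meta position. The methoxycarbonyloxy member should be harder still, with an oxygen bound to a carbonyl as a stronger inductive sink. The forecaster expected that the propanoyl member would have the highest barrier, with the strongest withdrawal of the set.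

Testing this ordering takes energies. Unless something else is named, an energy here is an electronic energy at ωB97M-V/def2-TZVP on geometries from B3LYP-D3(BJ)/def2-SVP in the gas phase, and a barrier is counted from the reactant at its lowest located minimum. The blind forecast that the barriers would rise in the order the isopropyl member, the propyl member, the 3-furyl member, the methoxymethyl member, the phenoxy member, the methoxycarbonyloxy member and the propanoyl member stays open: the calculation does not settle it: in rising order of the barrier in electronic energy above the reactant at its lowest located minimum at ωB97M-V/def2-TZVP//B3LYP-D3(BJ)/def2-SVP in the gas phase: the phenoxy member, 31.7 kcal/mol, and the methoxymethyl member, 31.8 kcal/mol, and the 3-furyl member, 31.9 kcal/mol, and the isopropyl member, 31.9 kcal/mol, and the methoxycarbonyloxy member, 31.9 kcal/mol, and the propyl member, 31.9 kcal/mol, and the propanoyl member, 32.1 kcal/mol, about the same. Across the seven members the calculation has a range of 0.4 kcal/mol between the lowest and the highest value of the barrier in electronic energy above the reactant at its lowest located minimum at ωB97M-V/def2-TZVP//B3LYP-D3(BJ)/def2-SVP in the gas phase in the series. Beside it stands a range of 0.4 kcal/mol between the lowest and the highest value of the barrier in electronic energy above the reactant at its lowest located minimum at B3LYP-D3(BJ)/def2-SVP in the gas phase in the series.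

Now the reaction energies. In rising order of the reaction energy in electronic energy between the separate, relaxed molecules of the two sides at ωB97M-V/def2-TZVP//B3LYP-D3(BJ)/def2-SVP in the gas phase: the methoxycarbonyloxy member, -53.2 kcal/mol, and the phenoxy member, -53.1 kcal/mol, and the methoxymethyl member, -53.0 kcal/mol, and the propyl member, -53.0 kcal/mol, and the 3-furyl member, -52.9 kcal/mol, and the isopropyl member, -52.9 kcal/mol, and the propanoyl member, -52.7 kcal/mol, about the same.

How far have the bonds come at the transition state? By bond order is meant the Wiberg bond order in the IAO basis, at B3LYP-D3(BJ)/def2-SVP. The transition state is early in all seven members. The three forming and breaking bonds have made 34% of their change in bond order on average at the transition state of the isopropyl member, and the three forming and breaking bonds have made 34% of their change in bond order on average at the transition state of the propanoyl member. Next come the distances in the optimised structures, where the calculation has 2.12 Å for C7-N3 and 1.56 Å for C7-C6 and 1.76 Å for N3-N2 at the transition state of the isopropyl member. A member with a carbonyl carbon on the ring shows 2.12 Å for C7-N3 and 1.56 Å for C7-C6 and 1.77 Å for N3-N2 at the transition state of the propanoyl member. Along the breaking bond N3-N2 the members include N3-N2 at 1.75 Å at the transition state of the propyl member and N3-N2 at 1.76 Å at the transition state of the methoxycarbonyloxy member.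

How evenly do the bonds change? The calculation assigns a synchronicity of 0.56 at the transition state of the methoxycarbonyloxy member and a synchronicity of 0.55 at the transition state of the methoxymethyl member.

A member from each kind of group lets N3-N2 be set against the other two bonds. N3-N2 is further along than C7-N3 at the transition state of the isopropyl member, and at the transition state of the isopropyl member, N3-N2 is further along than C7-C6. N3-N2 is further along than C7-N3 at the transition state of the phenoxy member, and at the transition state of the phenoxy member, N3-N2 is further along than C7-C6. At the transition state of the propanoyl member, N3-N2 is further along than C7-N3, and N3-N2 is further along than C7-C6 at the transition state of the propanoyl member. At the transition state of the 3-furyl member, C7-N3 is less advanced than N3-N2, and at the transition state of the 3-furyl member, C7-C6 is less advanced than N3-N2.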